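A forecaster who sees only the structures would begin with the drawing of the step. That drawing is `c1ccc([N+:4](=[CH2:2])[O-:5])cc1.C[C:1]#[C:3]c1ncco1>>C[C:1]1=[C:3](c2ncco2)[O:5][N:4](c2ccccc2)[CH2:2]1`. The step drawn here, read from left to right, is a 1,3-dipolar cycloaddition of a nitrone to an alkyne. Partner A is `[CH2:2]=[N+:4]([O-:5])c1ccccc1`, which bears C2, N4 and O5, and partner B is `C[C:1]#[C:3]c1ncco1`, which bears C1 and C3.

In partner A, N4 carries a phenyl ring and a formal positive charge. It is doubly bonded to C2, a methylene end with two hydrogens, and singly bonded to O5, which carries a formal negative charge. In partner B, C1 and C3 are joined by a triple bond. C1 carries a methyl group, and C3 carries the oxazolyl group, a five-membered ring with one nitrogen and one oxygen. On the right of the arrow stands `C[C:1]1=[C:3](c2ncco2)[O:5][N:4](c2ccccc2)[CH2:2]1`, with a five-membered ring made of C1, C3, O5, N4 and C2 and the phenyl ring still on N4. Two bonds form, C2-C1 and O5-C3. C2-N4 drops to a single bond, and the triple bond C1-C3 becomes a double bond.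

The forecaster reasoned that the unsubstituted C2 was the most accessible and most electrophilic end of partner A. It reasoned that O5 was the nucleophilic end. The forecaster thought that the phenyl group on N4 shielded O5, and it thought that the oxazolyl group eased the incomplete bonding at C3. It expected both forming bonds to be still long at the transition state, with the carbon-carbon bond the more advanced and the carbon-oxygen bond the longer of the two. The forecaster judged the transition state as a whole to be central. For the height of the barrier, the forecaster reasoned that an alkyne would be a less reactive partner than an alkene, and it reasoned that partner B had no strongly activating carbonyl group. It expected a barrier somewhat above what a nitrone would face with an activated alkene.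

In the optimised saddle point the reacting atoms form a ring of five atoms. How wide are the two gaps in that ring? Between the methylene end and the carbon that bears the methyl group, the optimised structure has C2-C1 measuring 2.11 Å at the transition state; the forecast of 2.20 Å for C2-C1 came out 0.09 Å too long, which counts as a hit. The second gap, between the oxygen and the carbon that bears the oxazolyl group, comes to O5-C3 measuring 2.29 Å. The forecast of 2.35 Å for O5-C3 came out 0.06 Å too long, which counts as a hit. The closed ring has C2-C1 measuring 1.51 Å at the product end of the path and O5-C3 measuring 1.38 Å.

Distances are one measure of position along the path, and bond orders are another. Bond orders are Wiberg bond orders in the IAO basis and charges are IAO charges, at B3LYP-D3(BJ)/def2-SVP. The new contacts show a C2-C1 bond order of 0.38 at the transition state and an O5-C3 bond order of 0.22. The bonds already present in the two partners stand at a C2-N4 bond order of 1.34, a C1-C3 bond order of 2.38 and an N4-O5 bond order of 1.27. Set against the whole path, C2-C1 stands at 38% of its change in bond order, while O5-C3 stands at 22% of its change in bond order. The two forming bonds have made 30% of their change in bond order on average, and the same structure has a synchronicity of 0.72 at the transition state. The blind forecast that the transition state would be central does not hold: this is an early transition state.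

Charge also passes between the two molecules on the way to the saddle point: partner A has given up 0.05 e of charge at the transition state, and partner B has taken up 0.05 e of charge at the transition state.

The remaining question is how high the climb from the complex lies. Unless something else is named, an energy here is an electronic energy with zero-point energy at ωB97M-V/def2-TZVP on geometries from B3LYP-D3(BJ)/def2-SVP in the gas phase and a barrier is counted from the complex of the two partners. For the step as a whole, the calculation places a reaction energy of -42.9 kcal/mol between the minima at the two ends of the path, in electronic energy with zero-point energy at ωB97M-V/def2-TZVP//B3LYP-D3(BJ)/def2-SVP in the gas phase. The barrier in electronic energy with zero-point energy above the complex of the two partners in the gas phase, always with the saddle point and the minima on both sides as optimised at B3LYP-D3(BJ)/def2-SVP, comes to 13.9 kcal/mol at B3LYP-D3(BJ)/def2-SVP, 13.2 kcal/mol at B3LYP-D3(BJ)/6-31G(d), 15.8 kcal/mol at B3LYP-D3(BJ)/def2-TZVP, 13.3 kcal/mol at PBE0-D3(BJ)/def2-TZVP and 17.7 kcal/mol at ωB97M-V/def2-TZVP. The blind forecast of 17.0 kcal/mol for the barrier in electronic energy with zero-point energy above the complex of the two partners at ωB97M-V/def2-TZVP//B3LYP-D3(BJ)/def2-SVP in the gas phase came out 0.7 kcal/mol too low, which counts as a hit.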